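How much does the barrier of this step depend on the level of theory?

Let us begin with the structures, and read the step as drawn: `CCC(=O)/[CH:6]=[CH:4]/[CH2:1][Si:8](F)(F)F>>CCC(=O)[C@H:6]([CH:4]=[CH2:1])[Si:8](F)(F)F`. On the left, Si8 with its three fluorines sits on the methylene carbon C1, and C1 is joined to C4. C4 is double-bonded to C6, and C6 carries the ketone group with its ethyl chain. On the right, Si8 sits on C6, which still carries the ketone group, and the double bond lies between C1 and C4. Reading the two sides against each other, Si8-C6 forms and Si8-C1 breaks. C1-C4 rises to a double bond, and C4-C6 drops to a single bond.

The step drawn here, read from left to right, is a 1,3-silyl shift of an allylsilane.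

The saddle point and the minima on both sides were optimised at B3LYP-D3(BJ)/def2-SVP, and every other level here is a single point on those geometries. Here the level is B3LYP-D3(BJ)/def2-SVP in the gas phase, energies are told in electronic energy and a barrier is measured from the reactant at its lowest located minimum, save where something else is named. How high is the saddle point at the level of its geometry? What do the other levels give for it? And how far does each one stand from the geometry's own level?

Start with the geometry's own level, where the step has a 41.7 kcal/mol barrier in electronic energy above the reactant at its lowest located minimum at B3LYP-D3(BJ)/def2-SVP in the gas phase. Change only the basis set, and the calculation assigns a 42.9 kcal/mol barrier in electronic energy above the reactant at its lowest located minimum at B3LYP-D3(BJ)/6-31G(d)//B3LYP-D3(BJ)/def2-SVP in the gas phase. Two further levels share a second method. One of them brings a 41.0 kcal/mol barrier in electronic energy above the reactant at its lowest located minimum at M06-2X/6-311+G(d,p)//B3LYP-D3(BJ)/def2-SVP in the gas phase. The other brings a 41.1 kcal/mol barrier in electronic energy above the reactant at its lowest located minimum at M06-2X/def2-TZVP//B3LYP-D3(BJ)/def2-SVP in the gas phase. A third method yields a 39.9 kcal/mol barrier in electronic energy above the reactant at its lowest located minimum at PBE0-D3(BJ)/def2-TZVP//B3LYP-D3(BJ)/def2-SVP in the gas phase. A fourth method, on the basis set of the geometry's own level, yields a 41.8 kcal/mol barrier in electronic energy above the reactant at its lowest located minimum at ωB97X-D/def2-SVP//B3LYP-D3(BJ)/def2-SVP in the gas phase.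

Now the two ends of the step, with the levels in the same order. The first two levels give a reaction energy that comes to 3.6 kcal/mol in electronic energy between the reactant and the product, each at its lowest located minimum at B3LYP-D3(BJ)/def2-SVP in the gas phase, and a reaction energy that comes to 3.7 kcal/mol in electronic energy between the reactant and the product, each at its lowest located minimum at B3LYP-D3(BJ)/6-31G(d)//B3LYP-D3(BJ)/def2-SVP in the gas phase. The second method gives a reaction energy that comes to 3.6 kcal/mol in electronic energy between the reactant and the product, each at its lowest located minimum at M06-2X/6-311+G(d,p)//B3LYP-D3(BJ)/def2-SVP in the gas phase, and a reaction energy that comes to 4.0 kcal/mol in electronic energy between the reactant and the product, each at its lowest located minimum at M06-2X/def2-TZVP//B3LYP-D3(BJ)/def2-SVP in the gas phase. The remaining two levels give a reaction energy that comes to 4.9 kcal/mol in electronic energy between the reactant and the product, each at its lowest located minimum at PBE0-D3(BJ)/def2-TZVP//B3LYP-D3(BJ)/def2-SVP in the gas phase, and a reaction energy that comes to 3.9 kcal/mol in electronic energy between the reactant and the product, each at its lowest located minimum at ωB97X-D/def2-SVP//B3LYP-D3(BJ)/def2-SVP in the gas phase.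

That leaves your question itself, taken barrier by barrier in the same order. For the changed basis set, set against B3LYP-D3(BJ)/def2-SVP, B3LYP-D3(BJ)/6-31G(d)//B3LYP-D3(BJ)/def2-SVP raises the barrier, counted from the reactant at its lowest located minimum, by 1.2 kcal/mol; both barriers are in electronic energy in the gas phase. Turning to the second method, set against B3LYP-D3(BJ)/def2-SVP, M06-2X/6-311+G(d,p)//B3LYP-D3(BJ)/def2-SVP moves the barrier, counted from the reactant at its lowest located minimum, by 0.7 kcal/mol: the two values count as about the same; both barriers are in electronic energy in the gas phase. With its other basis set, set against B3LYP-D3(BJ)/def2-SVP, M06-2X/def2-TZVP//B3LYP-D3(BJ)/def2-SVP moves the barrier, counted from the reactant at its lowest located minimum, by 0.6 kcal/mol: the two values count as about the same; both barriers are in electronic energy in the gas phase. For the third method, set against B3LYP-D3(BJ)/def2-SVP, PBE0-D3(BJ)/def2-TZVP//B3LYP-D3(BJ)/def2-SVP lowers the barrier, counted from the reactant at its lowest located minimum, by 1.8 kcal/mol; both barriers are in electronic energy in the gas phase. Finally, set against B3LYP-D3(BJ)/def2-SVP, ωB97X-D/def2-SVP//B3LYP-D3(BJ)/def2-SVP moves the barrier, counted from the reactant at its lowest located minimum, by 0.1 kcal/mol: the two values count as about the same; both barriers are in electronic energy in the gas phase.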